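What happens to the labelled atoms in this step, and what barrier does the calculation give for it?

In `C/[C:5](=[N:7]\C1OCCO1)[O:8][c:9]1ccccc1`, C5 bears a methyl group, a double bond to N7 and a single bond to O8. O8 links C5 to C9, and C9 is a carbon of an unsubstituted phenyl ring. Besides C5, N7 carries a dioxolane ring, attached through the ring carbon that stands between the two ring oxygens. That ring has five atoms, two oxygens and three carbons. The molecule is a phenyl imidate, and the right side of the reaction, `C[C:5]([N:7](C1OCCO1)[c:9]1ccccc1)=[O:8]`, is an isomer of it. As drawn, from left to right, this step is a Chapman rearrangement.

O8 and N7 are both bonded to C5, so the atom that C9 leaves and the atom that C9 joins are neighbours of the same carbon. C9-N7 forms and C9-O8 breaks. In the same step, O8-C5 rises to a double bond and C5-N7 drops to a single bond. One bond therefore forms, one breaks, and two change their order. What is new in the product is a carbonyl group and a bond from nitrogen to the phenyl ring: O8 now has C5 as its only neighbour, and N7 bears three groups, namely the acetyl group, the phenyl ring and the dioxolane ring. The methyl group on C5 and the dioxolane ring on N7 come through the step with their own bonds as drawn.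

On geometries from B3LYP-D3(BJ)/def2-SVP throughout: electronic energies in the gas phase, with barriers from the reactant at its lowest located minimum. This step's barrier is 43.7 kcal/mol at B3LYP/def2-SVP and 41.3 kcal/mol at B3LYP-D3(BJ)/def2-SVP: it moves by -2.4 kcal/mol. Among the 102 steps of its class computed alike the median move is -0.3 kcal/mol; between -1.2 kcal/mol and +0.2 kcal/mol lie eight of ten: this step lies under the lower end of that span. Between B3LYP/def2-SVP and B3LYP-D3(BJ)/def2-SVP the class's median move is small, -0.3 kcal/mol: on a next step of this class computed alike it is the allowance that counts: 0.9 kcal/mol around the barrier at B3LYP/def2-SVP with the median added, as in eight of ten or more of these steps. For this step the sum did not come within the allowance: 43.4 kcal/mol, 2.1 kcal/mol from its barrier at B3LYP-D3(BJ)/def2-SVP.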